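`CC[N-:2]/[N+:8](C)=[N:6]/C.FC(F)[C:5]#[CH:9]>>CC[N:2]1[N:8](C)[N:6](C)[C:5](C(F)F)=[CH:9]1`

`C/[N:6]=[N+:8](\C)[N-:2]C(=O)C(F)(F)F.FC(F)[C:5]#[CH:9]>>C[N:6]1[N:8](C)[N:2](C(=O)C(F)(F)F)[CH:9]=[C:5]1C(F)F`

The two reactions drawn here belong to one class: read from left to right, each is a 1,3-dipolar cycloaddition of an azimine to an alkyne.

Both reactions share the same alkyne and the same azimine skeleton. The alkyne is terminal: C9 carries a hydrogen and C5 carries a difluoromethyl group. The azimine is a chain of three nitrogens, N2, N8 and N6, with one methyl group on N8 and another on N6. As drawn, N8 holds a formal positive charge, N2 holds a formal negative charge, and N6-N8 is a double bond. In the ethyl member and the trifluoroacetyl member alike, two bonds form: N6-C5 joins one end of the chain to the substituted alkyne carbon, and N2-C9 joins the other end to the terminal carbon. Neither reaction breaks a bond as drawn; N6-N8 drops to a single bond, and C5-C9, a triple bond in the alkyne, is a double bond in the product. The one group that is changed stands on N2. In the ethyl member, N2 carries an ethyl group, attached through its methylene carbon. In the trifluoroacetyl member, N2 carries a trifluoroacetyl group, attached through its carbonyl carbon. This group sits directly on a reacting atom, one that gains a bond. Each product is a neutral five-membered ring of the atoms N2, N8, N6, C5 and C9, three nitrogens in a row beside two carbons.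

A barrier means, for both members, the height above the separated molecules; every barrier below is an electronic energy in the gas phase; no lower barrier is named where the two lie within 1.0 kcal/mol; both levels are asked on one set of geometries, optimised at B3LYP-D3(BJ)/def2-SVP.

At B3LYP-D3(BJ)/def2-SVP the barrier is 15.6 kcal/mol for the ethyl member and 2.7 kcal/mol for the trifluoroacetyl member; the gap is 12.9 kcal/mol, and the lower barrier is the trifluoroacetyl member's.

The ethyl member's barrier stands at 19.5 kcal/mol and the trifluoroacetyl member's at 9.3 kcal/mol at B3LYP-D3(BJ)/def2-TZVP, a gap of 10.2 kcal/mol with the trifluoroacetyl member as the lower.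

With the change of level the ethyl member's barrier moves by +3.9 kcal/mol and the trifluoroacetyl member's by +6.6 kcal/mol: the gap (the trifluoroacetyl member's barrier less the ethyl member's) goes from -12.9 kcal/mol to -10.2 kcal/mol and so moves by 2.7 kcal/mol.

Taking the counted pairs of the class together, 532 pairs of 359 reactions, 5.1 kcal/mol is the median size of a barrier's move and 0.6 kcal/mol that of a gap's; eight of ten gaps move by 1.4 kcal/mol or less; of the 355 pairs whose gap is called at B3LYP-D3(BJ)/def2-SVP, the order is kept at B3LYP-D3(BJ)/def2-TZVP by 311, turned round by none and too close to call for 44; the count holds this pair too.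

Where a further pair of the class comes in, take the gap at B3LYP-D3(BJ)/def2-SVP as the estimate of the gap at B3LYP-D3(BJ)/def2-TZVP, usually to within 1.4 kcal/mol; a barrier by itself moves by 5.1 kcal/mol in the median, at least twice as far as a gap (0.6 kcal/mol); these numbers are on the change of level alone, not on how true either level is.

With 2.7 kcal/mol, the move of this pair's gap lies beyond the 1.4 kcal/mol that eight of ten keep; the trifluoroacetyl member has the lower barrier at B3LYP-D3(BJ)/def2-SVP and at B3LYP-D3(BJ)/def2-TZVP alike: the order holds.

How often such an estimate holds was counted on some computed cases of the class; for further cases it may hold less often.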